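`C[CH:4]=[N+:2]=[N-:8].COC[CH:6]=[S:5]`

The ring of reacting atoms at the saddle point has five members, C4, N2, N8, C6 and S5, and they come from the two molecules of this reaction: `C[CH:4]=[N+:2]=[N-:8].COC[CH:6]=[S:5]>>COC[C@H:6]1[N:8]=[N:2][C@@H:4](C)[S:5]1`. The step drawn here, read from left to right, is a 1,3-dipolar cycloaddition of a diazo compound to a thiocarbonyl group.

The diazo partner, `C[CH:4]=[N+:2]=[N-:8]`, is diazoethane. Its three reacting atoms form a chain that runs from C4 through N2 to N8. C4 is the carbon end of that chain, and it carries a methyl group and one hydrogen. N2 is the middle atom and bears the formal positive charge. N8 is the outer nitrogen and bears the formal negative charge. Neither nitrogen carries any group. C4-N2 and N2-N8 are both drawn as double bonds.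

The other partner, `COC[CH:6]=[S:5]`, is a thioaldehyde, and its reacting part is the double bond between C6 and S5. C6 carries one hydrogen and a methoxymethyl group. A methylene joins C6 to the ether oxygen, which puts that oxygen one carbon away from the reacting carbon, and a methyl group closes the chain on the oxygen's other side. S5 carries no group at all.

The product is `COC[C@H:6]1[N:8]=[N:2][C@@H:4](C)[S:5]1`. Read round its ring, the atoms run S5, C4, N2, N8, C6 and then S5 again. Sulfur therefore stands between the two carbons, and the two nitrogens stand next to each other on the opposite side.

Two bonds form. C4-S5 forms between the carbon end of the diazo partner and the sulfur. N8-C6 forms between the outer nitrogen and the thiocarbonyl carbon. C4-N2 drops to a single bond, and S5-C6 drops to a single bond. N2-N8 is drawn as a double bond on both sides of the arrow. No atom leaves, and the product is drawn with no formal charges.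

In the product, C4 still carries its methyl group and its hydrogen, and C6 still carries its methoxymethyl group and its hydrogen. Both carbons are drawn as stereocentres, each bonded to S5 and to one ring nitrogen.

At B3LYP-D3(BJ)/def2-SVP in the gas phase: electronic energies, counted from the complex of the two partners; a bond's progress is the share made of its change in Wiberg bond order between the path's two ends. 2.4 kcal/mol is the barrier, -28.7 kcal/mol the reaction energy. The saddle point has C4-S5 at 2.52 Å (bond order 0.28) and N8-C6 at 2.29 Å (bond order 0.28). There the two forming bonds have come 24% of their way on the mean; in its class, 49 steps computed alike, the median is 31% and eight of ten lie between 27% and 37%: this step lies under the lower end of that span. Halved at the median of their reaction energies, -23.1 kcal/mol, these steps show a median of 28% at the saddle points of the more downhill half and of 36% in the other half: in this class the bonds have come less far at the saddle points of the more downhill steps; this step is of the more downhill half. Three classes, computed alike and ordered by their median reaction energies, each with that median and, behind it, the median of how far the bonds have come at its saddle points: 66 steps of the kind a 1,5-electrocyclisation of a C-vinyl nitrile ylide: -42.9 kcal/mol, 25%; this step's own class, 49 steps: -23.1 kcal/mol, 31%; 210 steps of the kind an electrocyclic ring opening of a cyclobutene: -9.5 kcal/mol, 45%. In this step's class the bonds have come within 6 points of the class's median in eight of ten or more of the steps: so much to allow for on a next step of the class; less far the more downhill that next step is. For steps of this kind the more reliable ωB97M-V/def2-TZVP puts the reaction energy about 8 kcal/mol lower than B3LYP-D3(BJ)/def2-SVP does, which would make it about -37 kcal/mol for this step. At ωB97M-V/def2-TZVP the median reaction energy for this step's class would be about -31 kcal/mol in place of -23.1 kcal/mol. At ωB97M-V/def2-TZVP the median reaction energy for the 1,5-electrocyclisation of a C-vinyl nitrile ylide would be about -51 kcal/mol in place of -42.9 kcal/mol.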